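What could the forecaster see, and what not? It saw two structures, the level, the medium and the bonds that change; it saw no number from the calculation. The reaction as drawn is `C/[N:1]=[N+:5](\C)[N-:3]c1ccc(F)cc1.Br[C:9]#[CH:6]>>C[N:1]1[N:5](C)[N:3](c2ccc(F)cc2)[C:9](Br)=[CH:6]1`. The step drawn here, read from left to right, is a 1,3-dipolar cycloaddition of an azimine to an alkyne. Partner A is `C/[N:1]=[N+:5](\C)[N-:3]c1ccc(F)cc1`, which bears N1, N3 and N5, and partner B is `[CH:6]#[C:9]Br`, which bears C6 and C9.

What does the drawing itself settle? In partner A, N1 carries a methyl group and is double-bonded to N5. N5 carries the second methyl group and the formal positive charge, and N3 carries the formal negative charge and the fluorophenyl ring. In partner B, C9 carries the bromine, C6 carries the hydrogen, and a triple bond joins the two carbons. In the product N1-C6 and N3-C9 are new bonds, so two bonds form and a ring of five atoms closes through N1, N5, N3, C9 and C6. N1-N5 drops to a single bond, and C6-C9 is drawn double.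

The drawing cannot give the lengths of the new bonds at the top of the path, the height of that top, or its place along the path. Those questions need an estimate.

The forecaster reasoned that the negative charge on N3 would spread partly into the fluorophenyl ring. It reasoned that N1 should keep its lone-pair density in place and be the more nucleophilic end. The forecaster thought that bromine would polarize the triple bond and that C9 would be the more electrophilic site. The forecaster concluded that N1-C6 should be the shorter forming bond at the transition state and that N3-C9 should be the longer. For the barrier, the forecaster thought that a dipole of this kind should be reactive and that bromine would activate the alkyne only weakly. It expected the loss of triple-bond character and the bending of the dipole to cost energy. The forecaster judged that the forming bonds would still be clearly longer than in the product and that the ring would be only partly closed, and it expected a central transition state.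

Now the calculation. Does the step pass through one barrier, or does an intermediate lie along the way? The path has a single stage, and the top of the path is a saddle point with a single imaginary frequency of 402i cm-1.

How long are the forming bonds at that saddle point? Start at the methyl-bearing nitrogen, where the calculation has N1-C6 measuring 2.03 Å at the transition state. The forecast of 2.15 Å for N1-C6 was 0.12 Å too long, which counts as a hit. What of the bond at the bromine-bearing carbon? Here the optimised structure has N3-C9 measuring 2.33 Å. The forecast of 2.35 Å for N3-C9 was 0.02 Å too long, which counts as a hit. The finished ring has N1-C6 measuring 1.39 Å at the product end of the path and N3-C9 measuring 1.43 Å.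

What has to be paid to reach those lengths? Energies enter here, and their terms must be fixed. What follows is enthalpy at ωB97M-V/def2-TZVP on geometries from B3LYP-D3(BJ)/def2-SVP in the gas phase wherever nothing else is named, with each barrier counted from the complex of the two partners. Each partner has to be deformed into its saddle-point shape, and the electronic distortion energy of partner A at B3LYP-D3(BJ)/def2-SVP in the gas phase, 12.4 kcal/mol, and that of partner B, 12.7 kcal/mol, are about the same. Against that cost the calculation sets an electronic interaction energy of -14.0 kcal/mol between the two distorted partners at the transition state at B3LYP-D3(BJ)/def2-SVP in the gas phase.

How high, then, is the barrier? One figure is a barrier of 11.2 kcal/mol in electronic energy above the separated molecules at B3LYP-D3(BJ)/def2-SVP in the gas phase. The figure asked for is a barrier of 19.2 kcal/mol in enthalpy above the complex of the two partners at ωB97M-V/def2-TZVP//B3LYP-D3(BJ)/def2-SVP in the gas phase. The blind forecast of 17.0 kcal/mol for the barrier in enthalpy above the complex of the two partners at ωB97M-V/def2-TZVP//B3LYP-D3(BJ)/def2-SVP in the gas phase was 2.2 kcal/mol too low. Past the saddle point comes a reaction energy in enthalpy between the minima at the two ends of the path at ωB97M-V/def2-TZVP//B3LYP-D3(BJ)/def2-SVP in the gas phase that comes to -47.3 kcal/mol.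

Which way does charge move on the climb? The terms must be fixed here too. Charges are IAO charges and bond orders are Wiberg bond orders in the IAO basis, at B3LYP-D3(BJ)/def2-SVP. Partner A has given up 0.10 e of charge at the transition state, and partner B has taken up 0.10 e of charge at the transition state. Which pair of frontier orbitals stands closest in energy? The gap from the HOMO of partner A to the LUMO of partner B at B3LYP-D3(BJ)/def2-SVP, 5.4 eV, is smaller than the gap from the HOMO of partner B to the LUMO of partner A at B3LYP-D3(BJ)/def2-SVP, 6.0 eV.

How much of each bond's change has happened at the saddle point? The bond order of N1-C6 at the transition state, 0.39, is larger than that of N3-C9, 0.25. N1-C6 has made 35% of its change in bond order at the transition state, and N3-C9 has made 24% of its change in bond order. The two forming bonds have made 29% of their change in bond order on average. The bonds present in the partners stand at a C6-C9 bond order of 2.44, an N1-N5 bond order of 1.27 and an N5-N3 bond order of 1.31. Which bonds carry the motion across the top? N1-C6 makes up 53% of the stretching of the two forming bonds in the imaginary mode, and N3-C9 makes up 47% of the stretching of the two forming bonds in the imaginary mode. The calculation also reports a synchronicity of 0.82 at the transition state.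

Where along the path does all this place the saddle point? The blind forecast that the transition state would be central does not hold: the saddle point is early.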